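A: The forecaster had the structures, the bonds that change, the level, the medium and the question. It had no computed number of any kind: no energy, no distance, no frequency. The step in front of it was `C[CH:8](C)[O:7]/[CH:6]=[N:4]/N>>C[CH:8](C)[N:4](N)[CH:6]=[O:7]`.

B: Read the drawing for me, before any opinion about it. What sits where?

A: C8 is the isopropyl carbon that bears the two methyl groups. On the left it sits on O7, and on the right it sits on N4. C6 joins O7 and N4 on both sides, and N4 carries an amino nitrogen throughout. C8-N4 forms and C8-O7 breaks. C6-O7 rises to a double bond, and C6-N4 drops to a single bond.

B: So the isopropyl group travels from oxygen to nitrogen within one molecule, with no partner involved?

A: Yes, the drawing has one molecule on each side. The reacting atoms C8, O7, C6 and N4 form a ring of four atoms at the transition state.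

B: What did the forecaster make of that ring?

A: The forecaster reasoned that C8 would have to stay roughly tetrahedral while partly bonded to O7 and N4 at once. It expected both partial bonds to be long and bent across the angle at C6. It thought the shift would be electronically disfavored as well.

B: Would the substituents offer any help?

A: The forecaster judged that the two methyl groups would let C8 carry positive charge at the transition state. N4 should gain some nucleophilicity from the attached nitrogen. The forecaster concluded that the four-membered ring would still keep the barrier high.

B: And the shape of the saddle point?

A: The forecaster assumed that the ring would force near-symmetric partial bonding. A more stable product should pull the saddle point slightly toward the reactant side, yet the forecaster judged the ring to be the stronger influence. The two lengths should be similar, with C8-N4 a little longer because the shift should not yet be far advanced. The forecaster concluded that the position would be central.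

B: Now the calculation. How high is the top of the path?

A: What follows is electronic energy at ωB97M-V/def2-TZVP on geometries from B3LYP-D3(BJ)/def2-SVP in the gas phase wherever nothing else is named, with each barrier counted from the minimum at the reactant end of the path. The saddle point has a single imaginary frequency of 436i cm-1, and the path has a single stage. The calculation gives a barrier in electronic energy above the minimum at the reactant end of the path at ωB97M-V/def2-TZVP//B3LYP-D3(BJ)/def2-SVP in the gas phase that comes to 57.5 kcal/mol. The blind forecast of 43.0 kcal/mol for the barrier in electronic energy above the minimum at the reactant end of the path at ωB97M-V/def2-TZVP//B3LYP-D3(BJ)/def2-SVP in the gas phase lies 14.5 kcal/mol under the calculated value.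

B: And what separates the two ends of the path?

A: The step closes with a reaction energy of -13.1 kcal/mol in electronic energy between the minima at the two ends of the path at ωB97M-V/def2-TZVP//B3LYP-D3(BJ)/def2-SVP in the gas phase.

B: Now the migrating carbon. Take the bond to oxygen.

A: The optimised structures have C8-O7 measuring 1.44 Å at the reactant end of the path and C8-O7 measuring 2.22 Å at the transition state. The forecast of 1.95 Å for C8-O7 is 0.27 Å shorter than the calculated value.

B: And the bond to nitrogen?

A: Here the structures give C8-N4 measuring 1.48 Å at the product end of the path and C8-N4 measuring 2.36 Å at the transition state. The forecast of 2.05 Å for C8-N4 is 0.31 Å shorter than the calculated value.

B: Lengths are one measure. What of the bonds themselves at the saddle point?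

A: By bond order is meant the Wiberg bond order in the IAO basis, by charge the IAO charge, at B3LYP-D3(BJ)/def2-SVP. Around C8 the calculation has a C8-N4 bond order of 0.30 at the transition state and a C8-O7 bond order of 0.29. Around C6 the values are a C6-O7 bond order of 1.43 and a C6-N4 bond order of 1.54.

B: What does the motion across the saddle look like?

A: C8-O7 makes up 81% of the stretching of the two forming and breaking bonds in the imaginary mode, while C8-N4 makes up 19% of the stretching of the two forming and breaking bonds in the imaginary mode.

B: How far has each bond come, then?

A: C8-O7 has covered 68% of the way to its product bond order at the transition state, and C8-N4 has covered 31% of the way to its product bond order. C8-O7 is further along than C8-N4 at the transition state. On average the two forming and breaking bonds stand at 49% of their change in bond order at the transition state. The blind forecast that the transition state would be central holds: the transition state is central.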